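`FC(F)(F)[C:9]#[N+:5][O-:7].C[C:6](C)=[N:1]CC#N>>C[C:6]1(C)[O:7][N:5]=[C:9](C(F)(F)F)[N:1]1CC#N`

`C=C[C:9]#[N+:5][O-:7].C[C:6](C)=[N:1]CC#N>>C=C[C:9]1=[N:5][O:7][C:6](C)(C)[N:1]1CC#N`

One class holds both reactions shown: taken from left to right as drawn, either one is a 1,3-dipolar cycloaddition of a nitrile oxide to an imine.

Same in both the trifluoromethyl member and the vinyl member: the imine on the left-hand side, with the double bond N1-C6, two methyl groups on C6 and a cyanomethyl group on N1. Its partner on that side is a nitrile oxide, the chain C9, N5, O7, with C9 triple-bonded to N5, a formal plus charge on N5 and a formal minus charge on O7. The right-hand side of each member is one neutral molecule with a five-membered ring that runs C6, O7, N5, C9, N1 and back to C6. The formal charges are gone there. Two bonds form, the same two in both members: C9-N1 and O7-C6. C9-N5 drops to a double bond, and N1-C6 drops to a single bond. The one group that changes is the one on C9: a trifluoromethyl group in the trifluoromethyl member, a vinyl group in the vinyl member. On the left-hand side it is bonded directly to the nitrile oxide carbon C9. On the right-hand side it is bonded directly to C9 again, now the ring carbon between N5 and N1. Either way, it stands on an atom whose bonds change.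

The reaction energies compared come from the single level B3LYP-D3(BJ)/def2-SVP, for the gas phase; reaction energies are ranked with their signs, the more negative being the lower, and not ranked at 1.0 kcal/mol or less apart; the structures of reactants and products were optimised once, at B3LYP-D3(BJ)/def2-SVP, and their harmonic frequencies come from that level too; both reaction energies are defined alike: the difference between the separate, relaxed molecules of the two sides, with the left-hand side subtracted; in the free energies the temperature is 298.15 K and each molecule is an ideal gas at 1 atm; two molecules end as one in both reactions: translation and rotation are given up for vibration, a loss of entropy that the free energy counts and the electronic energy does not.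

For the reaction energy in electronic energy the calculation returns -45.4 kcal/mol for the trifluoromethyl member and -39.4 kcal/mol for the vinyl member; the trifluoromethyl member's reaction energy is the lower of the two, by 6.0 kcal/mol.

The trifluoromethyl member has a reaction energy of -25.2 kcal/mol in free energy, the vinyl member one of -21.2 kcal/mol: a difference of 4.0 kcal/mol, and the trifluoromethyl member lies lower.

Subtracting the trifluoromethyl member's reaction energy from the vinyl member's gives the energy of a formal exchange: the vinyl member's reaction forwards, the trifluoromethyl member's backwards.

From electronic energy to free energy, +20.2 kcal/mol is the shift of the trifluoromethyl member's reaction energy and +18.2 kcal/mol that of the vinyl member's; the difference was +6.0 kcal/mol and becomes +4.0 kcal/mol: a change of 2.0 kcal/mol.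

Within the class (81 counted pairs from 67 reactions), 0.8 kcal/mol is the median size of a difference's change, 17.3 kcal/mol that of a reaction energy's shift; in eight pairs out of ten the change is 1.7 kcal/mol or less; for the 67 pairs that can be ranked in electronic energy, the ranking in free energy is the same in 58, reversed in none and too close to call in 9; this pair was itself counted for the class.

For a pair of the class that was not counted, the difference in electronic energy is kept as the estimate in free energy, with 1.7 kcal/mol either way covering eight cases out of ten; the lower member stays the lower in 58 of 67 pairs that can be ranked; single reaction energies are shifted at least twice as much, 17.3 kcal/mol against 0.8 kcal/mol in the median; the accuracy of the harmonic treatment is not what these counts test.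

For this pair the rule is off by 2.0 kcal/mol, a miss outside the 1.7 kcal/mol that covers eight pairs in ten; the trifluoromethyl member stays the lower member, in electronic energy and in free energy.

How often such an estimate holds was counted on some computed cases of the class; for further cases it may hold less often.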